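The forecaster thought first of the carbonyl group, where an electrophilic carbon should pair with a nucleophilic oxygen. Here is the drawing it was looking at, with the reacting atoms labelled: `C[C:4]1=[CH:3][CH:8]=[CH:9]C1.FC(F)[CH:2]=[O:7]>>C[C@:4]12C[C@H:9]([CH:8]=[CH:3]1)[C@H:2](C(F)F)[O:7]2`.

As drawn, from left to right, this step is a hetero-Diels-Alder reaction of a diene with a heterodienophile.

Partner A is `C[C:4]1=[CH:3][CH:8]=[CH:9]C1`, which bears C3, C4, C8 and C9, and partner B is `[O:7]=[CH:2]C(F)F`, which bears C2 and O7.

What can you read straight off the drawing? Partner A is a ring of five atoms with a methyl group on C4, and partner B has a difluoromethyl group on C2. Two bonds form, C9-C2 and C4-O7. C8-C3 rises to a double bond. C9-C8 drops to a single bond, C3-C4 drops to a single bond, and C2-O7 drops to a single bond.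

Now follow the reasoning from those structures alone. The forecaster reasoned that C9 should be the more nucleophilic end of the diene, facing C2. It expected the methyl group on C4 to donate electron density and to stabilise positive charge at that end. The forecaster concluded that the carbon-carbon bond should be considerably more advanced than the carbon-oxygen bond. It reasoned that the two fluorines should pull electron density from the carbonyl and raise the electrophilicity of C2.

What about the height of the barrier? The forecaster thought that a diene locked in its ring should cost very little distortion, and that the activated aldehyde should be a good partner. The forecaster guessed a number for the barrier from those two points. The forecaster pictured the carbon-carbon bond as substantially formed and the carbon-oxygen bond as only beginning to form. It judged the transition state early rather than central because the oxygen bond should be so long.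

That gives you three things to check: a barrier, two lengths and the look of the transition state. Take the height of the pass to begin with, and fix the ground rules for every energy: here the level is ωB97M-V/def2-TZVP//B3LYP-D3(BJ)/def2-SVP in the gas phase, energies are told in electronic energy and a barrier is measured from the separated molecules, save where something else is named. The calculation gives a barrier of 9.4 kcal/mol above the separated molecules, in electronic energy at ωB97M-V/def2-TZVP//B3LYP-D3(BJ)/def2-SVP in the gas phase. The blind forecast of 20.0 kcal/mol for the barrier in electronic energy above the separated molecules at ωB97M-V/def2-TZVP//B3LYP-D3(BJ)/def2-SVP in the gas phase was 10.6 kcal/mol too high.

For the step as a whole, the computed figure is a reaction energy of -21.2 kcal/mol between the separate, relaxed molecules of the two sides, in electronic energy at ωB97M-V/def2-TZVP//B3LYP-D3(BJ)/def2-SVP in the gas phase.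

Where do the atoms stand at the top of the pass? Begin with the bond between the two carbons. The optimised structure has C9-C2 measuring 1.94 Å at the transition state. The forecast of 2.05 Å for C9-C2 was 0.11 Å too long, which counts as a hit. The path then ends with C9-C2 measuring 1.56 Å at the product end of the path.

Turn now to the other forming bond. Here the optimised structure has C4-O7 measuring 2.18 Å at the transition state. The forecast of 2.45 Å for C4-O7 was 0.27 Å too long. The path then ends with C4-O7 measuring 1.47 Å at the product end of the path.

Lengths are one measure, and you also want to know how the electrons have moved. Two terms need fixing for that: the bond orders are of Wiberg's kind, in the IAO basis and the charges are IAO charges, at B3LYP-D3(BJ)/def2-SVP. Compare the frontier orbitals of the pair: The gap from the HOMO of partner B to the LUMO of partner A at B3LYP-D3(BJ)/def2-SVP, 7.4 eV, is larger than the gap from the HOMO of partner A to the LUMO of partner B at B3LYP-D3(BJ)/def2-SVP, 3.8 eV. Which way has charge gone by the top of the pass? Partner A has given up 0.33 e of charge at the transition state, and partner B has taken up 0.33 e of charge at the transition state. O7 carries a charge of -0.35 e on O7 at the reactant end of the path, and then a charge of -0.49 e on O7 at the transition state.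

What do the bonds of the old framework look like at that point? Inside the diene you find a C8-C3 bond order of 1.45, a C9-C8 bond order of 1.32 and a C3-C4 bond order of 1.41. The carbonyl bond has a C2-O7 bond order of 1.43.

And the two new bonds? The bond order of C9-C2 at the transition state, 0.51, is larger than that of C4-O7, 0.26. In terms of progress, C9-C2 has covered 53% of the way to its product bond order at the transition state, and C4-O7 has covered 29% of the way to its product bond order. C9-C2 is further along than C4-O7 at the transition state. Along the path the bonds change in one stage. The two forming bonds have made 41% of their change in bond order on average at the transition state.

So what kind of transition state do you have in front of you? The blind forecast that the transition state would be early does not hold: this is a central transition state.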